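`c1(c(OC[CH:2]=[CH2:8])[c:5]c2Oc3cc4c(C=CC(C)(C)O4)c(O)c3C(Oc2c1CC=C(C)C)=O)OC`

Student: In this step, what happens to the bonds around C2, C5 and C8, and how high does the barrier lie?

Tutor: Look for the bonds that have to be made and broken, with the labels in hand: `c1(c(OC[CH:2]=[CH2:8])[c:5]c2Oc3cc4c(C=CC(C)(C)O4)c(O)c3C(Oc2c1CC=C(C)C)=O)OC>>C1=Cc2c(OC1(C)C)cc1c(c2O)C(Oc2c(c(OC)c3OC[C@@H:2]([c:5]3c2O1)[CH2:8])CC=C(C)C)=O`. Read the two sides against each other. C2-C5 forms, and it is the one new bond drawn. Nothing drawn breaks outright. C8-C2 turns into a single bond. The drawing shows a five-membered ring closure by an aryl radical onto an allyl group.

Now look at what sits around the reacting atoms. C5 is a carbon of the aromatic ring, and the unpaired electron is drawn there in the reactant. Its two neighbours in that ring each carry an oxygen, and one of these is the oxygen of the allyl group. C2 carries the methylene group tied to that oxygen. C8 is the terminal methylene, and in the product the unpaired electron is drawn on it.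

So two questions come up. How far apart are C2 and C5 in the transition state? And how much has the double bond between C8 and C2 changed there?

The double bond of the allyl group appears as C8-C2 measuring 1.32 Å in the path's first minimum. The saddle point has C2-C5 of length 2.39 Å in the transition structure, alongside C8-C2 measuring 1.34 Å at the saddle point. For comparison, the two bonds appear as C2-C5 measuring 1.52 Å at the path's product end and C8-C2 measuring 1.48 Å at the product end of the path.

That leaves the energies. Note that values are gas-phase free energy (low modes after Grimme, at 298 K and 1 atm), counted from the reactant-side minimum. OrbMol v2 (a neural network potential) yielded both energies and geometries. How high is the transition state? The computation shows a barrier of 1.7 kcal/mol. And where does the step finish? The step comes out with a -35.9 kcal/mol reaction energy between the two end minima. A single starting conformer underlies the barrier. The potential was trained to match ωB97M-V with def2-TZVPD.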